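In `[CH:7]#[N+:5][CH2-:3].C[C:6]#[C:2]c1ccccc1Cl>>C[C:6]1=[C:2](c2ccccc2Cl)[CH2:3][N:5]=[CH:7]1`, the alkyne carbon C2 carries a phenyl ring with a chlorine next to the point of attachment, C6 carries a methyl group, and the ylide places N5 between the methylene end C3 and the methine end C7. The bonds C7-C6 and C3-C2 form, and the triple bond of the alkyne becomes a double bond, as does the N5-C7 triple bond of the ylide. The step drawn here, read from left to right, is a 1,3-dipolar cycloaddition of a nitrile ylide to an alkyne. The product has a five-membered ring.

The forecaster reasoned that the ylide carried a high-lying occupied orbital, but was probably mistaken in taking it to be concentrated on C3, since that orbital is usually held to be largest on the methine end C7. It reasoned that the aryl group would lower the acceptor orbital of the alkyne. It expected the methyl group and the twisted aryl ring to raise the barrier a little. The barrier height was thought to rest on the balance of these effects. The forecaster reasoned that two strong sigma bonds would replace two pi bonds. It expected the consumed charge-separated dipole and new conjugation in the product to make the reaction energy strongly negative.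

The height of the saddle point comes next. The level is ωB97M-V/def2-TZVP//B3LYP-D3(BJ)/def2-SVP in the gas phase, the energies are given in electronic energy and a barrier is counted from the separated molecules, unless something else is named. The calculation gives a barrier of 9.2 kcal/mol at ωB97M-V/def2-TZVP//B3LYP-D3(BJ)/def2-SVP in the gas phase, in electronic energy, above the separated molecules. The blind forecast of 11.0 kcal/mol for the barrier in electronic energy above the separated molecules at ωB97M-V/def2-TZVP//B3LYP-D3(BJ)/def2-SVP in the gas phase was 1.8 kcal/mol too high, which counts as a hit.

Other kinds of energy place the same saddle point elsewhere. Next in the series stands a barrier of 10.4 kcal/mol at ωB97M-V/def2-TZVP//B3LYP-D3(BJ)/def2-SVP in the gas phase, in electronic energy with zero-point energy, above the separated molecules, and then comes a barrier of 9.8 kcal/mol at ωB97M-V/def2-TZVP//B3LYP-D3(BJ)/def2-SVP in the gas phase, in enthalpy, above the separated molecules. The series continues with a barrier of 22.9 kcal/mol at ωB97M-V/def2-TZVP//B3LYP-D3(BJ)/def2-SVP in the gas phase, in free energy (harmonic, 1 atm), above the separated molecules, and a separate treatment of the soft vibrations leaves a barrier of 23.0 kcal/mol at ωB97M-V/def2-TZVP//B3LYP-D3(BJ)/def2-SVP in the gas phase, in free energy (low modes after Grimme, 1 atm), above the separated molecules. The standard state of a free energy names the reference concentration of each dissolved species to which the value refers. On that footing the saddle point stands at a barrier of 21.0 kcal/mol at ωB97M-V/def2-TZVP//B3LYP-D3(BJ)/def2-SVP in the gas phase, in free energy (harmonic, 1 M), above the separated molecules, alongside a barrier of 21.1 kcal/mol at ωB97M-V/def2-TZVP//B3LYP-D3(BJ)/def2-SVP in the gas phase, in free energy (low modes after Grimme, 1 M), above the separated molecules.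

The functional and basis set can change while the structures stay. Keeping the structures of the saddle point and of the minima on both sides as B3LYP-D3(BJ)/def2-SVP gave them, the barrier in electronic energy above the separated molecules in the gas phase is 6.0 kcal/mol at B3LYP-D3(BJ)/def2-SVP, 8.1 kcal/mol at M06-2X/6-311+G(d,p), 8.7 kcal/mol at ωB97X-D/def2-SVP, 11.0 kcal/mol at ωB97X-D/def2-TZVP and 9.2 kcal/mol at ωB97M-V/def2-TZVP. Measured against the level of the geometry, from B3LYP-D3(BJ)/def2-SVP to M06-2X/6-311+G(d,p)//B3LYP-D3(BJ)/def2-SVP the barrier, counted from the separated molecules, rises by 2.1 kcal/mol; both barriers are in electronic energy in the gas phase. In the second comparison, from B3LYP-D3(BJ)/def2-SVP to ωB97X-D/def2-SVP//B3LYP-D3(BJ)/def2-SVP the barrier, counted from the separated molecules, rises by 2.7 kcal/mol; both barriers are in electronic energy in the gas phase. In the third, from B3LYP-D3(BJ)/def2-SVP to ωB97X-D/def2-TZVP//B3LYP-D3(BJ)/def2-SVP the barrier, counted from the separated molecules, rises by 5.0 kcal/mol; both barriers are in electronic energy in the gas phase.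

Continuum solvent comes last. For the polar medium, at B3LYP-D3(BJ)/def2-SVP, in electronic energy, a conductor-like polarizable continuum model of acetonitrile in place of the gas phase raises the barrier, counted from the separated molecules, by 2.5 kcal/mol, and at B3LYP-D3(BJ)/def2-SVP, in electronic energy, the SMD (solvation model based on density) continuum model of acetonitrile in place of the gas phase raises the barrier, counted from the separated molecules, by 2.7 kcal/mol. For the aromatic medium, at B3LYP-D3(BJ)/def2-SVP, in electronic energy, a conductor-like polarizable continuum model of toluene in place of the gas phase raises the barrier, counted from the separated molecules, by 1.4 kcal/mol, and at B3LYP-D3(BJ)/def2-SVP, in electronic energy, the SMD (solvation model based on density) continuum model of toluene in place of the gas phase raises the barrier, counted from the separated molecules, by 1.8 kcal/mol.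

The step leads on to the ring. The path ends with a -88.6 kcal/mol reaction energy at ωB97M-V/def2-TZVP//B3LYP-D3(BJ)/def2-SVP in the gas phase, in electronic energy, between the minima at the two ends of the path. The geometry's level gives a -83.2 kcal/mol reaction energy at B3LYP-D3(BJ)/def2-SVP in the gas phase, in electronic energy, between the minima at the two ends of the path. The relaxed molecules show a -93.1 kcal/mol reaction energy at ωB97M-V/def2-TZVP//B3LYP-D3(BJ)/def2-SVP in the gas phase, in electronic energy, between the separate, relaxed molecules of the two sides. The blind forecast of -72.0 kcal/mol for the reaction energy in electronic energy between the separate, relaxed molecules of the two sides at ωB97M-V/def2-TZVP//B3LYP-D3(BJ)/def2-SVP in the gas phase was 21.1 kcal/mol too high.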